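`COc1ccc([CH:1]=[N+:4]=[N-:2])cc1.c1coc([C:6]#[CH:9])n1`

On the left stands the diazo partner. C1 carries one hydrogen and a phenyl ring, and that ring has a methoxy group at the position opposite C1. C1 is bonded to N4, the central nitrogen with the formal positive charge, and N4 is bonded to N2, the terminal nitrogen with the formal negative charge. The other partner is a small alkyne. Its triple bond joins C6 and C9. C9 carries one hydrogen, and C6 carries an oxazole ring, attached through the ring carbon that lies between the ring oxygen and the ring nitrogen.

The reaction as drawn is `COc1ccc([CH:1]=[N+:4]=[N-:2])cc1.c1coc([C:6]#[CH:9])n1>>COc1ccc([C@@H:1]2[N:4]=[N:2][C:6](c3ncco3)=[CH:9]2)cc1`. As drawn, from left to right, this step is a 1,3-dipolar cycloaddition of a diazo compound to an alkyne.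

Read across the arrow, the drawing shows two new bonds, C1-C9 and N2-C6. The product holds a new ring of five atoms. C1 keeps its hydrogen and its phenyl ring, and C1-N4 drops to a single bond. N4 and N2 are drawn with a double bond between them. C6 and C9 are drawn the same way, with the oxazole ring still on C6 and the hydrogen still on C9.

The drawing leaves open the place of the transition state and the course of the two new bonds. The setting, unless another is named: electronic energy, B3LYP-D3(BJ)/def2-SVP, the gas phase, with a barrier measured from the complex of the two partners. By bond order is meant the Wiberg bond order in the IAO basis, by charge the IAO charge.

Where does the transition state lie? The transition state is reached at 29% of the stretch of the path in which the bonds change. For the atoms C1, C9, N2 and C6, the point at 29% of the stretch of the path in which the bonds change has an electronic energy at B3LYP-D3(BJ)/def2-SVP in the gas phase of 18.6 kcal/mol above the complex of the two partners, with 2.15 Å for C1-C9 (bond order 0.34), 2.44 Å for N2-C6 (0.20). In the calculation the climb comes out as a barrier of 18.6 kcal/mol above the complex of the two partners, in electronic energy at B3LYP-D3(BJ)/def2-SVP in the gas phase. Beside it stands a barrier of 19.7 kcal/mol above the complex of the two partners, in electronic energy at ωB97M-V/def2-TZVP//B3LYP-D3(BJ)/def2-SVP in the gas phase.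

How far have the two forming bonds come at that transition state? The two forming bonds have made 26% of their change in bond order at the transition state, on average: by that measure (under 40% early, over 60% late) it is early; where it lies on the way, in per cent of the stretch, is another measure.

Do C1-C9 and N2-C6 change together or one after the other? Along the path C1-C9 changes before N2-C6. In figures, C1-C9 reaches half of its change at 39% of the stretch of the path in which the bonds change, and N2-C6 reaches half of its change at 61% of that stretch. The path has a single stage.

Then, for C1-C9 and N2-C6 once again, the point at 77% of the stretch of the path in which the bonds change has an electronic energy at B3LYP-D3(BJ)/def2-SVP in the gas phase of 13.7 kcal/mol below the complex of the two partners, with 1.57 Å for C1-C9 (bond order 0.95), 1.90 Å for N2-C6 (0.70). The point at 77% of that stretch is not the path's end: its energy stands 29.5 kcal/mol above the minimum at the product end of the path. The calculation gives a reaction energy of -43.2 kcal/mol between the minima at the two ends of the path, in electronic energy at B3LYP-D3(BJ)/def2-SVP in the gas phase.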